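`CC(=O)O/[CH:7]=[CH:2]/[CH:9]=[CH2:8].O=C/[CH:4]=[CH:5]/Cl`

Start with the ring of six atoms in which the bonds change: C7, C2, C9 and C8 come from the diene, C4 and C5 from its partner, and the ring closes through C8-C4 and C7-C5. Those are the two bonds that form, and no bond breaks. C9-C2 rises to a double bond. C8-C9 drops to a single bond, and so do C2-C7 and C4-C5. You can read all of this from one case, the acetoxy member: `CC(=O)O/[CH:7]=[CH:2]/[CH:9]=[CH2:8].O=C/[CH:4]=[CH:5]/Cl>>CC(=O)O[C@H:7]1[CH:2]=[CH:9][CH2:8][C@H:4](C=O)[C@H:5]1Cl`.

What stays the same from member to member? The partner, `O=C/[CH:4]=[CH:5]/Cl`, carries the aldehyde group on C4 and the chlorine on C5 in all four cases. On the diene, C8 is a bare methylene end. What changes, then? The group on C7, at the other end of the diene. C7 is itself one of the atoms that take a new bond, so the varied group sits directly on the reacting ring. In the product, C7 and C5 are neighbours, one carrying the varied group and the other the chlorine.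

Now look at the atom that each group puts on C7. The acetoxy member, `[CH2:8]=[CH:9]/[CH:2]=[CH:7]/OC(C)=O`, bonds C7 to an oxygen. The methyl member, `[CH2:8]=[CH:9]/[CH:2]=[CH:7]/C`, and the methoxymethyl member, `[CH2:8]=[CH:9]/[CH:2]=[CH:7]/COC`, both bond C7 to a saturated carbon, and in the methoxymethyl member that carbon carries an ether oxygen. The 2-furyl member, `[CH2:8]=[CH:9]/[CH:2]=[CH:7]/c1ccco1`, bonds C7 to a carbon of a five-membered ring, with the ring oxygen right next to that carbon. That gives you three groups as drawn: oxygen, saturated carbon, ring carbon.

Two questions are open. How high is the climb for each member? And what else changes along with it?

For the energies you need a common footing: the level is ωB97M-V/def2-TZVP//B3LYP-D3(BJ)/def2-SVP in the gas phase and the energies are given in electronic energy, unless something else is named; a barrier is counted from the separated molecules. The members are compared by their exo transition states, and the endo ones are left out. Take the acetoxy and methyl members side by side: the barrier in electronic energy above the separated molecules at ωB97M-V/def2-TZVP//B3LYP-D3(BJ)/def2-SVP in the gas phase for the acetoxy member, 18.8 kcal/mol, and that for the methyl member, 18.0 kcal/mol, are about the same. Now set the remaining comparison next to it: the barrier in electronic energy above the separated molecules at ωB97M-V/def2-TZVP//B3LYP-D3(BJ)/def2-SVP in the gas phase for the methoxymethyl member, 16.9 kcal/mol, is lower than that for the 2-furyl member, 19.2 kcal/mol. Across all four members the calculation spans a range of 2.3 kcal/mol between the lowest and the highest value of the barrier in electronic energy above the separated molecules at ωB97M-V/def2-TZVP//B3LYP-D3(BJ)/def2-SVP in the gas phase in the series.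

How far have the new bonds come at the saddle point? You need the measure for that: bond orders are Wiberg bond orders in the IAO basis, at B3LYP-D3(BJ)/def2-SVP. The transition state is early in all four members. How evenly do the two new bonds change, then? In rising order of the synchronicity at the transition state: the methoxymethyl member, 0.78, and the methyl member, 0.80, about the same; the acetoxy member, 0.90; the 2-furyl member, 0.96. Take the methoxymethyl member on its own: at the transition state of the methoxymethyl member, C7-C5 is further along than C8-C4, and on average the two forming bonds stand at 36% of their change in bond order at the transition state of the methoxymethyl member.

Next, look at the whole reaction, from the separate molecules to the closed ring. In rising order of the reaction energy in electronic energy between the separate, relaxed molecules of the two sides at ωB97M-V/def2-TZVP//B3LYP-D3(BJ)/def2-SVP in the gas phase: the methoxymethyl member, -46.7 kcal/mol; the methyl member, -45.3 kcal/mol, and the acetoxy member, -45.2 kcal/mol, about the same; the 2-furyl member, -41.5 kcal/mol. Does the reaction energy go along with the barrier here? Among the four members, in every pair that differs in both, the lower barrier in electronic energy above the separated molecules at ωB97M-V/def2-TZVP//B3LYP-D3(BJ)/def2-SVP in the gas phase goes with the lower reaction energy between the separate, relaxed molecules of the two sides.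

Now the distances at the transition state, beginning with C8-C4, the new bond at the methylene end. In rising order of the length of C8-C4 at the transition state: the 2-furyl member, 2.26 Å; the acetoxy member, 2.33 Å; the methyl member, 2.43 Å, and the methoxymethyl member, 2.44 Å, about the same. Does the C8-C4 distance go along with the barrier here? Among the four members, in every pair that differs in both, the lower barrier in electronic energy above the separated molecules at ωB97M-V/def2-TZVP//B3LYP-D3(BJ)/def2-SVP in the gas phase goes with the longer C8-C4 distance at the transition state; in one further pair the barrier differs though that distance does not.

The other new bond is C7-C5, at the carbon with the varied group. In the optimised structures you find a C7-C5 distance of 2.08 Å at the transition state of the methoxymethyl member and a C7-C5 distance of 2.11 Å at the transition state of the methyl member. Beside these stand a C7-C5 distance of 2.16 Å at the transition state of the acetoxy member and a C7-C5 distance of 2.18 Å at the transition state of the 2-furyl member. And does the C7-C5 distance go along with the barrier? Among the four members, in every pair that differs in both, the lower barrier in electronic energy above the separated molecules at ωB97M-V/def2-TZVP//B3LYP-D3(BJ)/def2-SVP in the gas phase goes with the shorter C7-C5 distance at the transition state; in one further pair the barrier differs though that distance does not.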